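`CC[C@@:7]1(c2ccc([N+](=O)[O-])cc2)[CH2:1][C:4](=O)[O:5]1>>CC[C:7](c1ccc([N+](=O)[O-])cc1)=[CH2:1].O=[C:4]=[O:5]`

`CC[C@@:7]1(C2CC2)[CH2:1][C:4](=O)[O:5]1>>CC[C:7](C1CC1)=[CH2:1].O=[C:4]=[O:5]`

The two reactions drawn here belong to one class: read from left to right, each is a loss of carbon dioxide from a beta-lactone ([2+2] cycloreversion to an alkene).

One group differs between the two structures: the group on C7 is a 4-nitrophenyl ring in the 4-nitrophenyl member and a cyclopropyl ring in the cyclopropyl member. The rest of the two reactants is identical. Each reactant is built on a four-membered lactone ring with one oxygen in it. Going round the ring: C7, C1, C4, O5, and back to C7. C1 is a methylene carbon. C4 is the carbonyl carbon, with its carbonyl oxygen outside the ring. O5 is the ring oxygen, bonded to C4 and C7. C7 carries four different groups: O5, C1, an ethyl group and the group that varies.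

In both members, C1-C4 breaks and C7-O5 breaks in the same step. C1-C7 rises to a double bond, and O5-C4 rises to a double bond. The varied group sits directly on C7, an atom that loses its bond to O5. In the 4-nitrophenyl member, the nitro group stands para to the aromatic carbon bonded to C7, further off from the reacting atoms.

The ring comes apart into two molecules. One is an alkene with C1 as its methylene end and C7 as its other carbon, still bearing the ethyl group and the varied group. The other is carbon dioxide, made of C4, O5 and the carbonyl oxygen.

At 1.0 kcal/mol or less a gap counts as too close to call; either member's barrier starts from the reactant at its lowest located minimum; electronic energy and the level B3LYP-D3(BJ)/def2-SVP hold for every barrier here; each structure is the one optimised in the gas phase, and the solvent model is laid on it by a single point.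

In the gas phase, the 4-nitrophenyl member has a barrier of 34.3 kcal/mol and the cyclopropyl member one of 31.4 kcal/mol: the cyclopropyl member has the lower one, by 2.9 kcal/mol.

The 4-nitrophenyl member's barrier stands at 29.0 kcal/mol and the cyclopropyl member's at 23.8 kcal/mol in a conductor-like polarizable continuum model of acetonitrile: the cyclopropyl member has the lower one, by 5.2 kcal/mol.

From the gas phase to the conductor-like model of acetonitrile the 4-nitrophenyl member's barrier moves by -5.3 kcal/mol and the cyclopropyl member's by -7.6 kcal/mol; with its sign, as the cyclopropyl member's barrier less the 4-nitrophenyl member's, the gap reads -2.9 kcal/mol and then -5.2 kcal/mol: a move of 2.3 kcal/mol.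

Taking the counted pairs of the class together, 196 pairs of 106 reactions, a gap moves by 1.4 kcal/mol in the median where a barrier moves by 4.3 kcal/mol (sizes alone), and by 3.1 kcal/mol or less in eight pairs of ten; 151 of the pairs have a gap that is called in the gas phase: in the conductor-like model of acetonitrile the order is kept in 140 of these, turned round in none and too close to call in 11; this pair is one of those counted.

For a further pair of this class, the estimate of the gap in the conductor-like model of acetonitrile is the gap in the gas phase, to within 3.1 kcal/mol in eight cases of ten; a barrier by itself moves by 4.3 kcal/mol in the median, at least twice as far as a gap (1.4 kcal/mol); none of these numbers says how accurate the continuum model is.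

The gap of this pair moves by 2.3 kcal/mol, which lies within the 3.1 kcal/mol of eight in ten; the cyclopropyl member has the lower barrier in the gas phase and in the conductor-like model of acetonitrile alike: the order holds.

How often such an estimate holds was counted on some computed cases of the class; for further cases it may hold less often.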